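In `Br[C:5]([CH:2]=[CH2:7])=[CH2:8].Fc1cc(F)cc(C[CH:1]=[O:6])c1>>Fc1cc(F)cc(C[C@@H:1]2[CH2:8][C:5](Br)=[CH:2][CH2:7][O:6]2)c1`, the bromine atom sits on C5, an inner carbon of the diene, directly next to the terminal methylene carbon C8. C5 is also bonded to C2, which carries the other terminal methylene carbon, C7. On the other partner, the aldehyde carbon C1 bears one hydrogen and a methylene group leading to a phenyl ring with two fluorine atoms, and O6 is the aldehyde oxygen. As drawn, from left to right, this step is a hetero-Diels-Alder reaction of a diene with a heterodienophile. Two bonds form, C8-C1 and C7-O6, and the drawn product contains a ring of six atoms: O6, C1, C8, C5, C2 and C7. C1-O6 drops to a single bond, as do C8-C5 and C2-C7, while C5-C2 rises to a double bond. The bromine atom stays on C5.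

At the saddle point the reacting atoms form a ring of six atoms, and the shape is endo. This saddle point and the minima on both sides were optimised at B3LYP-D3(BJ)/def2-SVP in the gas phase, and every other level named here is a single point on those geometries. How high is the barrier, and how far does the number differ from level to level? Unless something else is named, barriers are counted from the separated molecules and given in electronic energy, in the gas phase, at B3LYP-D3(BJ)/def2-SVP. The optimisation level itself gives a barrier that comes to 17.5 kcal/mol in electronic energy above the separated molecules at B3LYP-D3(BJ)/def2-SVP in the gas phase. For the two sides of the step, the calculation has a reaction energy of -30.3 kcal/mol in electronic energy between the separate, relaxed molecules of the two sides at B3LYP-D3(BJ)/def2-SVP in the gas phase.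

The first single point changes the basis set alone and delivers a barrier that comes to 21.4 kcal/mol in electronic energy above the separated molecules at B3LYP-D3(BJ)/def2-TZVP//B3LYP-D3(BJ)/def2-SVP in the gas phase. Its value for the two sides is a reaction energy of -23.5 kcal/mol in electronic energy between the separate, relaxed molecules of the two sides at B3LYP-D3(BJ)/def2-TZVP//B3LYP-D3(BJ)/def2-SVP in the gas phase. With B3LYP-D3(BJ)/def2-SVP as the reference, B3LYP-D3(BJ)/def2-TZVP//B3LYP-D3(BJ)/def2-SVP gives a barrier, counted from the separated molecules, that is 3.9 kcal/mol higher, in electronic energy in the gas phase. The next single point brings a barrier that comes to 24.6 kcal/mol in electronic energy above the separated molecules at B3LYP/6-31G(d)//B3LYP-D3(BJ)/def2-SVP in the gas phase. Beside it stands a reaction energy of -24.8 kcal/mol in electronic energy between the separate, relaxed molecules of the two sides at B3LYP/6-31G(d)//B3LYP-D3(BJ)/def2-SVP in the gas phase. With B3LYP-D3(BJ)/def2-SVP as the reference, B3LYP/6-31G(d)//B3LYP-D3(BJ)/def2-SVP gives a barrier, counted from the separated molecules, that is 7.1 kcal/mol higher, in electronic energy in the gas phase. The basis set of the first single point then appears with a different functional, and this calculation yields a barrier that comes to 23.3 kcal/mol in electronic energy above the separated molecules at M06-2X/def2-TZVP//B3LYP-D3(BJ)/def2-SVP in the gas phase. The two sides of the step are separated by a reaction energy of -31.1 kcal/mol in electronic energy between the separate, relaxed molecules of the two sides at M06-2X/def2-TZVP//B3LYP-D3(BJ)/def2-SVP in the gas phase. With B3LYP-D3(BJ)/def2-SVP as the reference, M06-2X/def2-TZVP//B3LYP-D3(BJ)/def2-SVP gives a barrier, counted from the separated molecules, that is 5.8 kcal/mol higher, in electronic energy in the gas phase. The remaining level pairs the basis set of the optimisation with another functional and gives a barrier that comes to 15.6 kcal/mol in electronic energy above the separated molecules at PBE0-D3(BJ)/def2-SVP//B3LYP-D3(BJ)/def2-SVP in the gas phase. Its counterpart for the two sides is a reaction energy of -38.9 kcal/mol in electronic energy between the separate, relaxed molecules of the two sides at PBE0-D3(BJ)/def2-SVP//B3LYP-D3(BJ)/def2-SVP in the gas phase. With B3LYP-D3(BJ)/def2-SVP as the reference, PBE0-D3(BJ)/def2-SVP//B3LYP-D3(BJ)/def2-SVP gives a barrier, counted from the separated molecules, that is 1.9 kcal/mol lower, in electronic energy in the gas phase.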